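The forecaster could see the structures and the list of bonds that change, and no number of the calculation. The reactant is `CCOC=O`, with labels `C[CH2:8][O:3][CH:1]=O`. The products are `C[CH:8]=[O:3]` and `[CH2:1]=O`. As drawn, C1-H8 forms, C8-H8 breaks and C1-O3 breaks, while C8-O3 rises to a double bond. The reacting atoms H8, C8, O3 and C1 close a ring of four atoms at the transition state.

How high would the barrier be? The forecaster reasoned that a hydrogen passing between two carbons bridged by an oxygen would sit in a very bent arrangement. It reasoned that such a poorly aligned ring of four should cost much energy. The methyl group on C8 was expected to help slightly, and the formyl carbon was thought to take up the incoming hydrogen readily. The barrier was still expected to be high.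

What would the saddle point look like? The forecaster pictured the carbon-oxygen bond as stretched well past a single bond but not yet broken, since it thought the cleavage and the hydrogen transfer to be coupled. The breaking bond to hydrogen should be lengthened moderately, with the hydrogen expected roughly midway between the two carbons. The forecaster judged bond breaking and bond forming to be comparably advanced, so it expected a central transition state.

Now the geometry. The breaking bond to hydrogen starts with C8-H8 measuring 1.10 Å at the reactant end of the path, and the optimised saddle point has C8-H8 measuring 1.45 Å at the transition state. The forecast of 1.35 Å for C8-H8 was 0.10 Å too short, which counts as a hit.

On the other side of the hydrogen stands C1-H8 measuring 1.35 Å.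

The ester linkage begins with C1-O3 measuring 1.34 Å at the reactant end of the path, and the saddle point shows C1-O3 measuring 1.79 Å at the transition state. For this bond, the forecast of 1.95 Å for C1-O3 was 0.16 Å too long.

What moves at the saddle point? The structure has a single imaginary frequency of 1197i cm-1. In that mode, of the stretching of the three forming and breaking bonds in the imaginary mode, C8-H8 makes up 56%, and of the stretching of the three forming and breaking bonds in the imaginary mode, C1-O3 makes up 3%.

How far have the bonds come? A word on terms: by bond order is meant the Wiberg bond order in the IAO basis, by charge the IAO charge, at B3LYP-D3(BJ)/def2-SVP. Bond by bond, C1-H8 has made 51% of its change in bond order at the transition state, C8-H8 has made 61% of its change in bond order and C1-O3 has made 62% of its change in bond order. On average the three forming and breaking bonds stand at 58% of their change in bond order. As to the place of the saddle point on the path, the blind forecast that the transition state would be central holds: the saddle point is central.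

Last, the energies. Their convention: what follows is electronic energy at M06-2X/def2-TZVP on geometries from B3LYP-D3(BJ)/def2-SVP in the gas phase wherever nothing else is named, with each barrier counted from the minimum at the reactant end of the path. Between the two ends lies a reaction energy of 29.8 kcal/mol in electronic energy between the minima at the two ends of the path at M06-2X/def2-TZVP//B3LYP-D3(BJ)/def2-SVP in the gas phase. Two other levels come next: one yields a barrier of 75.0 kcal/mol in electronic energy above the minimum at the reactant end of the path at B3LYP-D3(BJ)/def2-SVP in the gas phase. The second yields a barrier of 76.2 kcal/mol in electronic energy above the minimum at the reactant end of the path at ωB97M-V/def2-TZVP//B3LYP-D3(BJ)/def2-SVP in the gas phase. The calculation finds a barrier of 78.0 kcal/mol in electronic energy above the minimum at the reactant end of the path at M06-2X/def2-TZVP//B3LYP-D3(BJ)/def2-SVP in the gas phase. The blind forecast of 68.0 kcal/mol for the barrier in electronic energy above the minimum at the reactant end of the path at M06-2X/def2-TZVP//B3LYP-D3(BJ)/def2-SVP in the gas phase was 10.0 kcal/mol too low.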